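Notes to self on one swap at the diazo carbon. The acetyl member as drawn: `CC(=O)[CH:7]=[N+:1]=[N-:6].c1ccc([C:9]#[CH:8])nc1>>CC(=O)[C@H:7]1[N:1]=[N:6][C:9](c2ccccn2)=[CH:8]1`. The methyl member as drawn: `C[CH:7]=[N+:1]=[N-:6].c1ccc([C:9]#[CH:8])nc1>>C[C@H:7]1[N:1]=[N:6][C:9](c2ccccn2)=[CH:8]1`. The alkyne is `[CH:8]#[C:9]c1ccccn1` in both, with a pyridine ring on C9 and a hydrogen on C8. Two bonds form, C7-C8 and N6-C9, and a ring of five atoms closes. C7-N1 drops to a single bond in the drawn product, C8-C9 drops from a triple to a double bond, and C7 becomes a ring carbon. The diazo compounds are `CC(=O)[CH:7]=[N+:1]=[N-:6]` and `C[CH:7]=[N+:1]=[N-:6]`, and they differ only in the group on C7. That group sits directly on a reacting atom, one that takes on a new bond.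

The forecaster reasoned that the filled orbital of the diazo compound would be the one meeting the empty orbital of the alkyne. A methyl group on C7 was thought to push that orbital up and make the carbon end more nucleophilic. An acetyl group would pull density from C7 into its carbonyl and sink that orbital. The forecaster also argued that the acetyl reactant would enjoy extra stabilisation from this delocalisation. It expected part of that to be given up as C7 bends toward C8. The forecaster expected the methyl member to have the lower barrier, and it expected a clear gap to the acetyl member.

Unless the sentence names something else, read every energy as electronic energy at ωB97M-V/def2-TZVP on geometries from B3LYP-D3(BJ)/def2-SVP in the gas phase and every barrier as measured from the separated molecules. The blind forecast that the methyl member would have the lower barrier holds: the barrier in electronic energy above the separated molecules at ωB97M-V/def2-TZVP//B3LYP-D3(BJ)/def2-SVP in the gas phase for the methyl member, 12.7 kcal/mol, is lower than that for the acetyl member, 16.5 kcal/mol. For the size of the gap, the blind forecast of 5.0 kcal/mol for the gap by which the methyl member would lie below the other, both barriers taken in electronic energy above the separated molecules at ωB97M-V/def2-TZVP//B3LYP-D3(BJ)/def2-SVP in the gas phase, came out 1.2 kcal/mol too large, which counts as a hit. In the calculation, the barrier in electronic energy above the separated molecules at ωB97M-V/def2-TZVP//B3LYP-D3(BJ)/def2-SVP in the gas phase of the acetyl member lies 3.8 kcal/mol above that of the methyl member. Checking the energies that go with the geometries themselves, the barrier in electronic energy above the separated molecules at B3LYP-D3(BJ)/def2-SVP in the gas phase for the methyl member, 9.0 kcal/mol, is lower than that for the acetyl member, 12.8 kcal/mol.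

Now the two transition states. The bond orders are of Wiberg's kind, in the IAO basis, at B3LYP-D3(BJ)/def2-SVP. The group stands on C7. The bond to ask about next is C7-C8. C7-C8 at the transition state of the acetyl member, 2.11 Å, is shorter than that bond at the transition state of the methyl member, 2.17 Å. In bond order, the share of its change in bond order that C7-C8 has made at the transition state of the methyl member, 32%, and that at the transition state of the acetyl member, 36%, are about the same. Then N6-C9, at the other end of the diazo unit. N6-C9 at the transition state of the acetyl member, 2.38 Å, is shorter than that bond at the transition state of the methyl member, 2.54 Å. In bond order there, the share of its change in bond order that N6-C9 has made at the transition state of the methyl member, 16%, is smaller than that at the transition state of the acetyl member, 22%. Within the methyl member, C7-C8 is further along than N6-C9 at the transition state of the methyl member. On the position along the path, the transition state is early in both members.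

The step ends at `CC(=O)[C@@H]1C=C(c2ccccn2)N=N1` for acetyl and `C[C@@H]1C=C(c2ccccn2)N=N1` for methyl, and the reaction energy in electronic energy between the separate, relaxed molecules of the two sides at ωB97M-V/def2-TZVP//B3LYP-D3(BJ)/def2-SVP in the gas phase for the methyl member, -63.2 kcal/mol, is lower than that for the acetyl member, -53.0 kcal/mol.

How does the barrier in this pair go with the N6-C9 distance at the transition state?

In this pair the lower barrier in electronic energy above the separated molecules at ωB97M-V/def2-TZVP//B3LYP-D3(BJ)/def2-SVP in the gas phase goes with the longer N6-C9 distance at the transition state.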